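Start at the reactant end of the path, with the ring still shut, and write the step out: `CC(C)O[C@H:7]1[C:3](C)=[CH:5][C:9]1=O>>CC(C)O/[CH:7]=[C:3](/C)[CH:5]=[C:9]=O`.

As drawn, from left to right, this step is an electrocyclic ring opening of a cyclobutenone to a vinylketene.

Read the left side first. It has a four-membered ring, all carbon. In that ring C7 carries the isopropoxy group and a hydrogen, C3 carries the methyl group, C5 carries a hydrogen, and C9 is the carbonyl carbon. C3 and C5 share the ring double bond, and a single bond joins C9 to C7.

Now the right side. C9-C7 breaks, so the ring is open and the carbons run as a chain: C7, C3, C5, C9. C3-C7 rises to a double bond. C9-C5 rises to a double bond. C5-C3 drops to a single bond. The isopropoxy group stays on C7, the methyl group stays on C3, and the oxygen stays on C9.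

What is open? How high is the climb for this step? Where along the stretch in which the bonds change does the transition state lie? How many stages does the path have? And where does the product end stand against the reactant end?

Conventions, for my later self. By bond order is meant the Wiberg bond order in the IAO basis. What follows is electronic energy at B3LYP-D3(BJ)/def2-SVP in the gas phase wherever nothing else is named, with each barrier counted from the minimum at the reactant end of the path.

The bond to watch along the way is C9-C7, the one ring bond that goes. Take a point near the start of the stretch and read it there. At 7% of the stretch of the path in which the bonds change the electronic energy at B3LYP-D3(BJ)/def2-SVP in the gas phase is 17.3 kcal/mol above the minimum at the reactant end of the path, with C9-C7 at 1.71 Å (bond order 0.81).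

Next, the top of the climb. Where does it lie? The transition state comes at 53% of the stretch of the path in which the bonds change, and judged by how far the bond changes have come, the transition state is central. And where on the stretch does C9-C7 reach the middle of its own change? C9-C7 reaches half of its change at 48% of the stretch of the path in which the bonds change.

At the saddle point, look at the same ring bond again. At 53% of the stretch of the path in which the bonds change the electronic energy at B3LYP-D3(BJ)/def2-SVP in the gas phase is 33.6 kcal/mol above the minimum at the reactant end of the path, with C9-C7 at 2.10 Å (bond order 0.41).

How high is that, counted as a barrier? The path's own figure is a barrier of 33.6 kcal/mol in electronic energy above the minimum at the reactant end of the path at B3LYP-D3(BJ)/def2-SVP in the gas phase. Right beside it stands a barrier of 36.6 kcal/mol in electronic energy above the minimum at the reactant end of the path at ωB97M-V/def2-TZVP//B3LYP-D3(BJ)/def2-SVP in the gas phase.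

And the number of stages? The path has a single stage.

Then the other side of the saddle point, with C9-C7 once more as the thing to read. At 78% of the stretch of the path in which the bonds change the electronic energy at B3LYP-D3(BJ)/def2-SVP in the gas phase is 27.9 kcal/mol above the minimum at the reactant end of the path, with C9-C7 at 2.31 Å (bond order 0.19).

The point at 78% of that stretch is not the path's end: its energy stands 36.4 kcal/mol above the minimum at the product end of the path. For the step as drawn the calculation has a -8.5 kcal/mol reaction energy in electronic energy between the minima at the two ends of the path at B3LYP-D3(BJ)/def2-SVP in the gas phase.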